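`COC(=O)[C:4]1=[C:7](c2cccc(F)c2)[CH2:9][C:3](=O)[O:5][CH2:8]1`

We start with the six-membered ring on the left of the board and with what sits on it. C4 carries the ester group and C7 carries the fluorophenyl ring, and those two atoms share the ring double bond. Next to C7 stands C9, a methylene, and C9 is bonded to C3, the carbonyl carbon of the ring. C3 is bonded to the ring oxygen O5, and O5 is bonded to C8, a second methylene, which links back to C4. Let us write the whole step out: `COC(=O)[C:4]1=[C:7](c2cccc(F)c2)[CH2:9][C:3](=O)[O:5][CH2:8]1>>COC(=O)[C:4]([C:7](c1cccc(F)c1)=[CH2:9])=[CH2:8].O=[C:3]=[O:5]`.

As drawn, from left to right, this step is a retro-hetero-Diels-Alder loss of carbon dioxide from a 3,6-dihydro-2-pyranone to a diene.

On the right we see a diene carrying the same ester group and the same fluorophenyl ring, with carbon dioxide beside it. Two bonds break, C9-C3 and C8-O5. C9-C7 rises to a double bond, C4-C8 rises to a double bond, and O5-C3 rises to a double bond. C7-C4 drops to a single bond, so the old ring double bond becomes the central bond of the diene. The atoms C4, C7, C8 and C9 make up the diene, and C3 departs with O5 and the carbonyl oxygen.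

Before we look at any numbers, let us hear what a forecaster with only these structures would say. The forecaster pictured both bonds lengthening in a single transition state to different degrees, and it expected the path to run in one stage. The forecaster reasoned that the two breaking bonds would differ in kind. Stretching C8-O5 should leave positive character at C8, and that charge should spread to C7, where the fluorophenyl ring could take part. The oxygen side should become a carboxylate-like fragment that would already be well stabilised. Stretching C9-C3 would put negative character on C9, which the forecaster mistakenly thought had little to stabilise it (such a charge is in fact allylic and conjugated with the ester), and the ester group on C4 should pull density away from that end of the diene. The forecaster concluded that C8-O5 would be the more advanced bond at the transition state, and it expected C9-C3 to follow. It reasoned that both bonds would have to stretch before the top could be reached, so the transition state should sit past the midpoint in bond lengths and be late. The forecaster argued that breaking two bonds would be the main cost of the barrier, and it expected conjugation of the ester with the forming diene to lower that barrier somewhat.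

Now we turn to the calculation and walk along the path from the ring end. The blind forecast that the path would run in one stage holds: the path runs in one stage. For the energies that we are about to write down, unless something else is named, an energy here is an electronic energy at B3LYP-D3(BJ)/def2-SVP in the gas phase, and a barrier is counted from the minimum at the reactant end of the path. The charges are IAO charges and the bond orders are of Wiberg's kind, in the IAO basis.

What we watch on the board are the lengths and bond orders of C9-C3 and C8-O5. Take a point on the climb: at 27% of the stretch of the path in which the bonds change the electronic energy at B3LYP-D3(BJ)/def2-SVP in the gas phase is 29.3 kcal/mol above the minimum at the reactant end of the path, with C9-C3 at 1.57 Å (bond order 0.87), C8-O5 at 1.93 Å (0.62).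

Where, then, is the top of the climb? The transition state lies at 54% of the stretch of the path in which the bonds change. The calculation gives a 38.2 kcal/mol barrier in electronic energy above the minimum at the reactant end of the path at B3LYP-D3(BJ)/def2-SVP in the gas phase. Right beside it stands a 44.1 kcal/mol barrier in electronic energy above the minimum at the reactant end of the path at ωB97M-V/def2-TZVP//B3LYP-D3(BJ)/def2-SVP in the gas phase. Turning to the height of the climb, the blind forecast of 33.0 kcal/mol for the barrier in electronic energy above the minimum at the reactant end of the path at B3LYP-D3(BJ)/def2-SVP in the gas phase lies 5.2 kcal/mol under the calculated value. The place of the top along the path is the next thing to settle. The blind forecast that the transition state would be late does not hold: judged by how far the bond changes have come, the transition state is central.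

Do the two bonds change in the same moment, or one after the other? C8-O5 reaches half of its change at 39% of the stretch of the path in which the bonds change, and C9-C3 reaches half of its change at 61% of that stretch. On the sequence, the blind forecast that C8-O5 would change before C9-C3 along the path holds: along the path C9-C3 lags behind C8-O5.

What is left of the two bonds on the far side of the saddle point? At 76% of the stretch of the path in which the bonds change the electronic energy at B3LYP-D3(BJ)/def2-SVP in the gas phase is 31.4 kcal/mol above the minimum at the reactant end of the path, with C9-C3 at 2.06 Å (bond order 0.27), C8-O5 at 2.37 Å (0.08). The point at 76% of that stretch is not the path's end: its energy stands 34.9 kcal/mol above the minimum at the product end of the path. The step comes out with a -3.5 kcal/mol reaction energy in electronic energy between the minima at the two ends of the path at B3LYP-D3(BJ)/def2-SVP in the gas phase.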